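`CC[C@@:9]1(c2cc(F)cc(F)c2)[CH2:5][C:1](=O)[O:8]1>>CC[C:9](c1cc(F)cc(F)c1)=[CH2:5].O=[C:1]=[O:8]`

`CC[C@@:9]1(c2ccc(Cl)cc2)[CH2:5][C:1](=O)[O:8]1>>CC[C:9](c1ccc(Cl)cc1)=[CH2:5].O=[C:1]=[O:8]`

As drawn, from left to right, either reaction is a loss of carbon dioxide from a beta-lactone ([2+2] cycloreversion to an alkene).

The single change between the two structures is the aryl group on C9: the 3,5-difluorophenyl member carries a phenyl ring with a fluorine atom at each meta position, and the 4-chlorophenyl member carries a phenyl ring with one chlorine atom at the para position. Everything else in the drawing is common to the two. Each reactant is a beta-lactone, a four-membered ring that contains an ester group. The ring runs from C9, a quaternary carbon, to the methylene carbon C5, on to the carbonyl carbon C1, and through the ring oxygen O8 back to C9. Besides the aryl group, C9 bears an ethyl group, and C1 bears the carbonyl oxygen outside the ring. In each reaction two bonds break, C5-C1 and C9-O8, and the ring opens into two fragments. C5-C9 rises to a double bond, and O8-C1 rises to a double bond. The varied group is bonded directly to C9, a reacting atom, and keeps that bond; the halogen atoms stand further off, on the aryl ring. The products of each reaction are carbon dioxide, which holds C1, O8 and the former carbonyl oxygen, and an alkene with a terminal methylene at C5 and, at C9, the ethyl group and the aryl group of its member.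

One set of geometries, from B3LYP-D3(BJ)/def2-SVP, serves both levels; which barrier is the lower is said only for gaps over 1.0 kcal/mol; the two barriers have the same kind of zero: the reactant at its lowest located minimum; the numbers compared are electronic energies in the gas phase. The 3,5-difluorophenyl member comes to a barrier of 34.0 kcal/mol at B3LYP-D3(BJ)/def2-SVP, the 4-chlorophenyl member to one of 31.6 kcal/mol; the 4-chlorophenyl member's is the lower by 2.4 kcal/mol. The 3,5-difluorophenyl member's barrier stands at 40.2 kcal/mol and the 4-chlorophenyl member's at 38.5 kcal/mol at ωB97M-V/def2-TZVP, a gap of 1.7 kcal/mol with the 4-chlorophenyl member as the lower. Set against B3LYP-D3(BJ)/def2-SVP, ωB97M-V/def2-TZVP moves the 3,5-difluorophenyl member's barrier by +6.2 kcal/mol and the 4-chlorophenyl member's by +6.9 kcal/mol; taken as the 4-chlorophenyl member's barrier less the 3,5-difluorophenyl member's, the gap is -2.4 kcal/mol at B3LYP-D3(BJ)/def2-SVP and -1.7 kcal/mol at ωB97M-V/def2-TZVP, a move of 0.7 kcal/mol. Across 196 counted pairs of 106 reactions in this class, the median size of a barrier's move is 6.1 kcal/mol, that of a gap's move 0.8 kcal/mol; 2.0 kcal/mol or less is the move of eight gaps in ten; counted over the 151 pairs whose gap is called at B3LYP-D3(BJ)/def2-SVP: the same order at ωB97M-V/def2-TZVP in 119, the other order in 4, too close to call in 28; the count takes in this pair too. Turning to a further pair of the class, the gap at ωB97M-V/def2-TZVP is usually found within 2.0 kcal/mol of the gap at B3LYP-D3(BJ)/def2-SVP; against a gap's 0.8 kcal/mol, a barrier's own median move is 6.1 kcal/mol: twice as much or more; these numbers are on the change of level alone, not on how true either level is. Here the gap moves by 0.7 kcal/mol, which is within the allowance of 2.0 kcal/mol; the 4-chlorophenyl member has the lower barrier at B3LYP-D3(BJ)/def2-SVP and at ωB97M-V/def2-TZVP alike: the order holds.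

How often such an estimate holds was counted on some computed cases of the class; for further cases it may hold less often.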